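Let us begin with what we can read off the board. The hydrogen member is drawn as `[CH2:2]=[N+:3]=[N-:9].COC(=O)C[C:7]#[CH:1]>>COC(=O)C[C:7]1=[CH:1][CH2:2][N:3]=[N:9]1`. Its diazo compound carries two hydrogens on C2, with N3 in the middle of the chain and N9 at its end. The alkyne `[CH:1]#[C:7]CC(=O)OC` has a hydrogen on C1, and on C7 it has a methylene that leads to the ester group. The 4-chlorophenyl member uses that same alkyne with `[N-:9]=[N+:3]=[CH:2]c1ccc(Cl)cc1`, where the 4-chlorophenyl group takes the place of one hydrogen on C2. The group that varies stands directly on an atom that gains a bond. Two bonds form, C2-C1 and N9-C7. The product `COC(=O)C[C:7]1=[CH:1][CH2:2][N:3]=[N:9]1` has a ring of five atoms: C7, C1, C2, N3 and N9.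

What should an aryl group on C2 do? The forecaster assumed that the ester group would have little influence on the alkyne. It reasoned that the aryl ring would delocalize charge away from C2 in the diazo reactant. The forecaster argued that C2 would have to pyramidalize and twist the ring out of conjugation on the way to the transition state. It judged that this loss would appear as a distortion cost. The forecaster concluded that the hydrogen member would have the lower barrier, and it guessed a definite gap between the two.

Now the energies. The level is ωB97M-V/def2-TZVP//B3LYP-D3(BJ)/def2-SVP in the gas phase, the energies are given in electronic energy and a barrier is counted from the separated molecules, unless something else is named. The blind forecast that the hydrogen member would have the lower barrier does not hold: the barrier in electronic energy above the separated molecules at ωB97M-V/def2-TZVP//B3LYP-D3(BJ)/def2-SVP in the gas phase for the 4-chlorophenyl member, 13.7 kcal/mol, is lower than that for the hydrogen member, 16.1 kcal/mol. As to the size of the gap, the blind forecast of 3.0 kcal/mol for the gap by which the hydrogen member would lie below the other, both barriers taken in electronic energy above the separated molecules at ωB97M-V/def2-TZVP//B3LYP-D3(BJ)/def2-SVP in the gas phase, came out 5.4 kcal/mol too large. Going from hydrogen to 4-chlorophenyl on C2, the barrier in electronic energy above the separated molecules at ωB97M-V/def2-TZVP//B3LYP-D3(BJ)/def2-SVP in the gas phase of the 4-chlorophenyl member lies 2.4 kcal/mol below that of the hydrogen member.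

We turn to the two transition states and take the atom that carries the change. Charges are IAO charges and bond orders are Wiberg bond orders in the IAO basis, at B3LYP-D3(BJ)/def2-SVP. On C2 itself, the charge on C2 at the transition state of the 4-chlorophenyl member, -0.12 e, is more positive than that at the transition state of the hydrogen member, -0.29 e.

How evenly do the two forming bonds, C2-C1 and N9-C7, change? The synchronicity at the transition state of the 4-chlorophenyl member, 0.88, is larger than that at the transition state of the hydrogen member, 0.81. Across the other reacting atoms and the forming bonds, the two members are about the same in the mean share of their change in bond order that the two forming bonds have made, the charge on N9, the charge on C1 and the charge on C7, all at the transition state. Where on the path do these saddle points stand? The transition state is early in both members.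

Where does the step end? The reaction energy in electronic energy between the separate, relaxed molecules of the two sides at ωB97M-V/def2-TZVP//B3LYP-D3(BJ)/def2-SVP in the gas phase for the hydrogen member, -59.7 kcal/mol, is lower than that for the 4-chlorophenyl member, -55.9 kcal/mol. A last pair of barriers goes on the board, and here the barrier in electronic energy above the separated molecules at B3LYP-D3(BJ)/def2-SVP in the gas phase for the 4-chlorophenyl member, 9.8 kcal/mol, is lower than that for the hydrogen member, 13.0 kcal/mol.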